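`C[C:6]1(N)[C:4](=O)[NH:7][CH2:9]1`

The ring of atoms in which the bonds change is the four-membered ring of C6, C4, N7 and C9, drawn on the left of the reaction `C[C:6]1(N)[C:4](=O)[NH:7][CH2:9]1>>C[C:6](N)=[CH2:9].O=[C:4]=[NH:7]`. The bonds that change in this step: a carbon-carbon bond breaks, a carbon-nitrogen bond breaks, a carbon-carbon single bond becomes a double bond and a carbon-nitrogen single bond becomes a double bond; the members of its class, steps that start from one molecule, drawn from two public data sets and recomputed here, share this pattern. Of a structure only the changing bonds, and which of them have an atom in common, decide on membership; 9 non-hydrogen atoms is the largest member's size. The reactant `C[C:6]1(N)[CH2:9][NH:7][C:4]1=O` is a four-membered cyclic amide. C4 is its carbonyl carbon, with a doubly bonded oxygen outside the ring and single bonds to C6 and N7. N7 is the amide nitrogen: it bears one hydrogen and links C4 to C9. C9 is a methylene carbon, bonded to N7 and C6. C6 is a quaternary carbon: beyond its ring bonds to C4 and C9, it bears a methyl group and a primary amino group. The step cuts the ring at two bonds that share no atom: C6-C4 breaks and C9-N7 breaks. One molecule gives two. C6-C9 rises to a double bond in `[CH2:9]=[C:6](C)N`, an enamine in which C6 bears the methyl and amino groups and C9 is a methylene end. N7-C4 rises to a double bond in `[NH:7]=[C:4]=O`, isocyanic acid, in which C4 bears the oxygen and N7 bears one hydrogen. B3LYP-D3(BJ)/def2-SVP, gas phase, for energies, geometries and harmonic frequencies alike; in this class one molecule passes through the saddle point, and both barriers count from the minimum at the reactant end of the path. Vibrations keep half a quantum each even at absolute zero: the zero-point energy; its change on the way to the saddle point goes into the barrier. This step's barrier: 52.6 kcal/mol in electronic energy, 49.9 kcal/mol with zero-point energy; the correction is -2.7 kcal/mol. 77 steps of the class are counted: their median correction is -3.1 kcal/mol, and four of five run from -3.9 kcal/mol to -1.9 kcal/mol; this step's correction lies inside that range. A margin of 1.2 kcal/mol around the electronic barrier less 3.1 kcal/mol took in at least four in five of these steps: keep it for a further step. On this step the rule predicts 49.5 kcal/mol, the calculation finds 49.9 kcal/mol, 0.4 kcal/mol away, inside the margin.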